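Which bonds have to change in `C[C@@H:7](C(F)(F)F)[CH2:5][N+:1](C)(C)[O-:6]>>C[C:7](C(F)(F)F)=[CH2:5].C[N:1](C)[OH:6]`, and how high is the barrier of that step?

Start with the bonds on the list. Two bonds break and one forms: H7-C7 breaks, C5-N1 breaks, and H7-O6 forms. The fourth change is C7-C5, which rises to a double bond.

Now read the reactant, atom by atom. C7 is a stereocentre with four different groups on it: a methyl group, a trifluoromethyl group, the hydrogen H7 and the methylene carbon C5. C5 is bonded to N1. N1 carries two methyl groups and O6; it has a formal positive charge, while O6 has a formal negative charge. The molecule as a whole is neutral, with the two formal charges on neighbouring atoms.

Follow the chain of atoms: O6 is bonded to N1, N1 to C5, C5 to C7, and C7 to H7. The two ends of this chain are the atoms that meet: the hydrogen that O6 takes up is the one on C7. The nitrogen that C5 gives up is the very atom that carries O6.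

The product side shows two neutral molecules. One is the alkene, with a double bond between C7 and C5; C5 is now a terminal methylene, and C7 holds the methyl and trifluoromethyl groups. The alkene has no stereocentre. The other molecule keeps N1 with its two methyl groups and O6, and the former H7 now stands on O6. All four changes belong to the same step, from one reactant to two products.

No structure was relaxed in a solvent: each number there rests on single points at the gas-phase geometries and is set against the gas phase; energies are electronic, at B3LYP-D3(BJ)/def2-SVP, the barrier counted from the minimum at the reactant end of the path; 0.5 kcal/mol or less counts as about the same. For this step the calculation finds a barrier of 15.8 kcal/mol in the gas phase. With the conductor-like model, acetonitrile raises the barrier by 3.7 kcal/mol; toluene raises it by 2.1 kcal/mol. With SMD, acetonitrile raises the barrier by 2.4 kcal/mol; toluene raises it by 1.0 kcal/mol. The trifluoromethyl group stays on C7 from reactant to product, and the two methyl groups stay on N1. The two continuum models part most for acetonitrile: SMD gives a barrier 1.3 kcal/mol lower than the conductor-like model. By charge is meant the IAO charge. The named atoms as drawn are N1, the nitrogen; O6, its oxygen; C5, the methylene carbon on N1; C7, the carbon bearing the methyl and trifluoromethyl groups; and H7, the hydrogen on C7: at them H7-O6 forms, H7-C7 and C5-N1 break, and C7-C5 rises to a double bond. The named atoms bear 0.15 e less charge, whatever its sign, at the transition state than at the reactant end of the path. In every 100 steps computed alike whose named atoms bear over 0.10 e less charge, signs aside, at the transition state, acetonitrile in the conductor-like model lowers the barrier in 31, raises it in 34 and leaves it about the same in 35: this step belongs to the 34 with the higher barrier; in SMD acetonitrile raises this step's barrier. This step's gas-phase barrier is better taken from ωB97M-V/def2-TZVP, which on the same geometries gives 23.5 kcal/mol.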